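Which bonds have to be made and broken in `C/[C:6](C1CC1)=[S+:7]\[O-:3].CC(=O)[C:4]#[CH:5]>>CC(=O)[C:4]1=[CH:5][C@@:6](C)(C2CC2)[S:7][O:3]1`? Two have to be made: C6-C5 and O3-C4. Nothing drawn here is broken outright. C6-S7 drops to a single bond, and C5-C4, a triple bond in the alkyne, is a double bond in the product. Look at the substituents as well: C6 carries a methyl group and a cyclopropyl group, and C4 carries the acetyl group. The product is a five-membered ring of C4, C5, C6, S7 and O3.

The step drawn here, read from left to right, is a 1,3-dipolar cycloaddition of a sulfine (a thiocarbonyl oxide) to an alkyne.

At the saddle point the reacting atoms form a ring of five atoms. That saddle point and the minima on both sides were optimised at B3LYP-D3(BJ)/def2-SVP, and every other level you meet today is a single point on those geometries. What follows is electronic energy at B3LYP-D3(BJ)/def2-SVP in the gas phase wherever nothing else is named, with each barrier counted from the separated molecules.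

How high is the barrier, then, and what is the reaction energy? The calculation gives a barrier of 9.3 kcal/mol in electronic energy above the separated molecules at B3LYP-D3(BJ)/def2-SVP in the gas phase. Across the step you have a reaction energy in electronic energy between the separate, relaxed molecules of the two sides at B3LYP-D3(BJ)/def2-SVP in the gas phase that comes to -64.8 kcal/mol.

Now, how far do these numbers differ from level to level? Start by keeping the functional and changing the basis set. For B3LYP-D3(BJ)/def2-TZVP you get a barrier of 17.1 kcal/mol in electronic energy above the separated molecules at B3LYP-D3(BJ)/def2-TZVP//B3LYP-D3(BJ)/def2-SVP in the gas phase. The two sides are separated by a reaction energy in electronic energy between the separate, relaxed molecules of the two sides at B3LYP-D3(BJ)/def2-TZVP//B3LYP-D3(BJ)/def2-SVP in the gas phase that comes to -45.4 kcal/mol. Set against B3LYP-D3(BJ)/def2-SVP, B3LYP-D3(BJ)/def2-TZVP//B3LYP-D3(BJ)/def2-SVP raises the barrier, counted from the separated molecules, by 7.8 kcal/mol, both in electronic energy in the gas phase.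

Keep that basis set and change the functional: what comes of PBE0-D3(BJ)/def2-TZVP? Here the calculation has a barrier of 15.9 kcal/mol in electronic energy above the separated molecules at PBE0-D3(BJ)/def2-TZVP//B3LYP-D3(BJ)/def2-SVP in the gas phase. For the whole step you find a reaction energy in electronic energy between the separate, relaxed molecules of the two sides at PBE0-D3(BJ)/def2-TZVP//B3LYP-D3(BJ)/def2-SVP in the gas phase that comes to -54.1 kcal/mol. Set against B3LYP-D3(BJ)/def2-SVP, PBE0-D3(BJ)/def2-TZVP//B3LYP-D3(BJ)/def2-SVP raises the barrier, counted from the separated molecules, by 6.6 kcal/mol, both in electronic energy in the gas phase.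

One more level uses that basis set. Its single points yield a barrier of 19.7 kcal/mol in electronic energy above the separated molecules at ωB97M-V/def2-TZVP//B3LYP-D3(BJ)/def2-SVP in the gas phase. Alongside it stands a reaction energy in electronic energy between the separate, relaxed molecules of the two sides at ωB97M-V/def2-TZVP//B3LYP-D3(BJ)/def2-SVP in the gas phase that comes to -53.0 kcal/mol. Set against B3LYP-D3(BJ)/def2-SVP, ωB97M-V/def2-TZVP//B3LYP-D3(BJ)/def2-SVP raises the barrier, counted from the separated molecules, by 10.4 kcal/mol, both in electronic energy in the gas phase.

Two levels remain, and they share a functional and differ in basis set. What do they give? Begin with the one whose basis set is the geometry's own, where you read a barrier of 14.8 kcal/mol in electronic energy above the separated molecules at ωB97X-D/def2-SVP//B3LYP-D3(BJ)/def2-SVP in the gas phase. The step as a whole has a reaction energy in electronic energy between the separate, relaxed molecules of the two sides at ωB97X-D/def2-SVP//B3LYP-D3(BJ)/def2-SVP in the gas phase that comes to -69.2 kcal/mol. Set against B3LYP-D3(BJ)/def2-SVP, ωB97X-D/def2-SVP//B3LYP-D3(BJ)/def2-SVP raises the barrier, counted from the separated molecules, by 5.5 kcal/mol, both in electronic energy in the gas phase.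

At the other one the saddle point gives a barrier of 17.3 kcal/mol in electronic energy above the separated molecules at ωB97X-D/6-311+G(d,p)//B3LYP-D3(BJ)/def2-SVP in the gas phase. For the two sides you have a reaction energy in electronic energy between the separate, relaxed molecules of the two sides at ωB97X-D/6-311+G(d,p)//B3LYP-D3(BJ)/def2-SVP in the gas phase that comes to -59.7 kcal/mol. Set against B3LYP-D3(BJ)/def2-SVP, ωB97X-D/6-311+G(d,p)//B3LYP-D3(BJ)/def2-SVP raises the barrier, counted from the separated molecules, by 8.0 kcal/mol, both in electronic energy in the gas phase.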